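Question: for the rearrangement `C/[C:6](C[CH:7](N)[CH:2]=O)=[CH:1]\N>>C[C:6]1([CH:1](N)[CH:2]=O)C[CH:7]1N`, what would a reader of the structures alone forecast for the barrier, for two of the changing bonds and for the look of the transition state, and what does the calculation give?

The forecaster could see the reactant `C/[C:6](=[CH:1]\N)C[CH:7](N)[CH:2]=O`, the product `C[C:6]1([CH:1](N)[CH:2]=O)C[CH:7]1N` and the bonds that change. It could see no energy, no distance and no bond order of the calculation. The drawn structures say this much. In the reactant, C7 carries an amino group and the formyl carbon C2, and one methylene group links C7 to C6. C6 bears a methyl group and is doubly bonded to C1, which carries the second amino group. In the product, C2 sits on C1, and C7, C6 and the methylene carbon make a three-membered ring. Between the two pictures C7-C2 breaks, C2-C1 forms, C7-C6 forms, and C6-C1 drops to a single bond. The four reacting atoms C1, C2, C7 and C6 form a ring of four at the transition state.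

The forecaster reasoned that the gas phase offers no easy ionic alternative in separate steps, so that the carbon skeleton would have to reorganise in one cyclic event. It expected such a shift of the skeleton through a compact arrangement of several centres to be costly. The forecaster thought that the amino group on C1 would help C1 take up the migrating C2. It reasoned that the formyl group and the amino group on C7 would give the breaking bond some polar character, and that this should take something off the cost. The forecaster argued that the loss of enamine conjugation and the new small ring would remain to be paid for, so it expected a high barrier of the kind it associated with skeletal migrations, moderated by the substituents. For the geometry, the forecaster pictured the breaking C7-C2 bond as well stretched, and it expected the forming C2-C1 bond to stand at a slightly longer distance. With both thought to be far from ordinary single-bond lengths, the forecaster judged that the transition state would be central.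

Now the calculation, geometry first. The saddle point shows lengths of 2.09 Å for C7-C6 and 1.63 Å for C2-C1 and 1.94 Å for C7-C2 at the transition state. On the two bonds of the migrating carbon: C7-C2 at the transition state, 1.94 Å, is longer than C2-C1, 1.63 Å. For what follows, by bond order is meant the Wiberg bond order in the IAO basis, by charge the IAO charge, at B3LYP-D3(BJ)/def2-SVP on the data set's geometries. The calculation gives a bond order of 0.78 for C2-C1 at the transition state, a bond order of 0.55 for C7-C2 and a bond order of 0.23 for C7-C6. The former double bond is described by a bond order of 1.08 for C6-C1. On how far each has come: C2-C1 has made 81% of its change in bond order, and C7-C2 has made 42% of its change in bond order. For the ring-closing bond, C7-C6 has made 24% of its change in bond order. Over all of them, on average the three forming and breaking bonds stand at 49% of their change in bond order. The charges at the four ring atoms come out as C7 with a charge of -0.10 e, C2 with a charge of 0.20 e and C1 with a charge of -0.06 e, beside C6 with a charge of 0.19 e.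

The question of height needs a convention: barriers are counted from the reactant as the data set optimised it on its own; unless something else is named they are given in electronic energy, in the gas phase, at B3LYP-D3/TZVP. The saddle point and the energies, at B3LYP-D3/TZVP, come from the RGD1 data set, which assigned the saddle point to this reaction with a trained classifier and reports no path followed from it at a DFT level; ours, on the data set's geometries, are the bond orders and charges, at B3LYP-D3(BJ)/def2-SVP. The calculation gives a 72.0 kcal/mol barrier in electronic energy at B3LYP-D3/TZVP in the gas phase (above the reactant as the data set optimised it on its own). Between the two sides it gives a 17.5 kcal/mol reaction energy in electronic energy at B3LYP-D3/TZVP in the gas phase (between the molecules of the two sides, each as the data set optimised it on its own). For the way back it gives a reverse barrier of 54.5 kcal/mol in electronic energy at B3LYP-D3/TZVP in the gas phase (above the product as the data set optimised it on its own).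

The verdicts follow, item by item. On the forming bond of the migrating carbon: the blind forecast of 2.20 Å for C2-C1 at the transition state was 0.57 Å too long. On the breaking bond: the forecast of 2.10 Å for C7-C2 was 0.16 Å too long. On the look of the saddle point: the blind forecast that the transition state would be central holds: this is a central transition state. On the height: the blind forecast of 55.0 kcal/mol for the barrier in electronic energy at B3LYP-D3/TZVP in the gas phase (above the reactant as the data set optimised it on its own) was 17.0 kcal/mol too low.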